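`CC(=O)OC[C:2]1=[CH:3][C@H:8](C)[S:6](=O)(=O)[CH2:5]1>>CC(=O)OC[C:2](/[CH:3]=[CH:8]/C)=[CH2:5].O=[S:6]=O`

`C[C@@H:8]1[CH:3]=[C:2](c2cccc(F)c2)[CH2:5][S:6]1(=O)=O>>C/[CH:8]=[CH:3]/[C:2](c1cccc(F)c1)=[CH2:5].O=[S:6]=O`

The pair shown is made of two reactions of a single class: from left to right as drawn, a cheletropic loss of sulfur dioxide from a 3-sulfolene to a diene each time.

The single change between the two reactions is the group on C2: the acetoxymethyl member carries an acetoxymethyl group there, and the 3-fluorophenyl member carries a 3-fluorophenyl group. On the left-hand side of each reaction stands one molecule, a five-membered ring of C2, C3, C8, S6 and C5, with a double bond between C2 and C3, two oxygen atoms on S6 and a methyl group on C8. On the right-hand side stand two molecules: sulfur dioxide, made of S6 and its two oxygen atoms, and an open-chain diene whose carbon backbone is C5, C2, C3 and C8 in that order, with C5 as a methylene end. Two bonds of the left-hand side are gone on the right: C8-S6 and C5-S6. The right-hand side has double bonds at C8-C3 and C2-C5, both single bonds on the left. C3-C2, a double bond on the left, is a single bond on the right. The changed group is bonded directly to C2 on both sides, and C2 is itself an atom whose bonds change. C2 is also bonded to C5, the carbon of C5-S6. C8, the carbon of C8-S6, lies beyond C3, two bonds from C2.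

Neither kind of energy has structures of its own: structures and harmonic frequencies are those of B3LYP-D3(BJ)/def2-SVP; what is compared throughout is the reaction energy at B3LYP-D3(BJ)/def2-SVP in the gas phase; a difference of 1.0 kcal/mol or less is too close to call; above that, the lower reaction energy is the more negative or less positive one; both reaction energies are defined alike: the difference between the separate, relaxed molecules of the two sides, with the left-hand side subtracted; free energy is meant at 298.15 K, with each molecule as an ideal gas at 1 atm; two product molecules have more free motion than the one reactant had, and only the free energy counts that gain of entropy. The acetoxymethyl member's reaction energy in electronic energy amounts to 8.8 kcal/mol, the 3-fluorophenyl member's to 10.1 kcal/mol; the two differ by 1.3 kcal/mol, with the acetoxymethyl member the lower. In free energy the reaction energy of the acetoxymethyl member is -7.4 kcal/mol and that of the 3-fluorophenyl member -6.4 kcal/mol; the two differ by 1.0 kcal/mol: too close to call. The 3-fluorophenyl member's reaction energy less the acetoxymethyl member's equals the energy of an exchange on paper, in which the 3-fluorophenyl member's reaction runs forwards and the acetoxymethyl member's backwards. The step from electronic energy to free energy changes the reaction energy of the acetoxymethyl member by -16.2 kcal/mol and that of the 3-fluorophenyl member by -16.5 kcal/mol; that takes the difference from +1.3 kcal/mol to +1.0 kcal/mol: a change of 0.3 kcal/mol. Within the class (365 counted pairs from 285 reactions), signs aside, the median is 16.4 kcal/mol for a reaction energy's shift and 0.4 kcal/mol for a difference's change, and 0.8 kcal/mol bounds the change in eight pairs out of ten; a lower member is named in electronic energy in 269 pairs; in free energy that member stays lower in 248, gives way in none, and the call is too close in 21; this pair is part of that count. If the pair is a new one of this class, the difference in electronic energy serves as the estimate in free energy, to within 0.8 kcal/mol eight times out of ten; in 248 of the 269 ranked pairs the lower member stays the same; one reaction energy alone shifts by 16.4 kcal/mol in the median, at least double the 0.4 kcal/mol of a difference; whether the harmonic treatment is right in itself, these counts do not say. In this pair the difference changes by 0.3 kcal/mol, within the rule's 0.8 kcal/mol; the ranking that can be given in electronic energy, with the acetoxymethyl member lower, is too close to call in free energy.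

How often such an estimate holds was counted on some computed cases of the class; for further cases it may hold less often.

On the same geometries the more reliable ωB97M-V/def2-TZVP gives electronic reaction energies of +17.7 kcal/mol for the acetoxymethyl member and +18.0 kcal/mol for the 3-fluorophenyl member. By those values the two reaction energies are too close to rank.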